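At the reactant end of the path every bond still stands as drawn in `CNC(=O)[CH2:9][CH2:2][Se@:5](C)=[O:1]`. The molecule is a secondary amide with a methyl group on its nitrogen, and a chain of two carbons, C9 and C2, links the amide carbonyl carbon to selenium. Se5 carries three groups as drawn: a methyl group, the doubly bonded oxygen O1 and the methylene carbon C2. The drawn structure also specifies the configuration at Se5. C9 bears the amide carbonyl carbon, C2 and two hydrogens, one of which is named H9. The change to be followed runs `CNC(=O)[CH2:9][CH2:2][Se@:5](C)=[O:1]>>CNC(=O)[CH:9]=[CH2:2].C[Se:5][OH:1]`. The step drawn here, read from left to right, is a selenoxide syn elimination.

Five named atoms take part: H9, O1, Se5, C2 and C9. The hydrogen H9 starts on C9 and ends on O1: H9-C9 breaks and H9-O1 forms. C2-Se5 breaks, so selenium parts from the carbon chain. C9-C2 rises to a double bond, and Se5-O1 drops to a single bond. One bond on the list therefore forms and two break, all in the same step, while C9-C2 and Se5-O1 change their order. Two molecules leave the path at the product end. The first is `[CH2:2]=[CH:9]C(=O)NC`, which keeps the amide group and its methyl group on nitrogen. In it, C9 retains the carbonyl carbon and one hydrogen, C2 is a methylene end with two hydrogens, and the double bond stands directly on the carbonyl carbon. The second is `C[Se:5][OH:1]`, in which Se5 bears the methyl group and O1, and O1 bears the former H9. As for the groups at the reacting atoms, C2 carries hydrogens alone besides its links to C9 and Se5. The amide group stands on C9 and the methyl group stands on Se5, and each stays attached to its atom from one end of the path to the other.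

How far a bond has come means the share that it has made of its change in Wiberg bond order between the path's two ends; energies are electronic, at B3LYP-D3(BJ)/def2-SVP, in the gas phase, counted from the minimum at the reactant end of the path. The barrier comes to 20.7 kcal/mol, the reaction energy to -1.0 kcal/mol. The saddle point in numbers: H9-O1 1.29 Å (bond order 0.41), H9-C9 1.34 Å (bond order 0.47) and C2-Se5 2.46 Å (bond order 0.48). On the mean the three forming and breaking bonds have come 47% of their way at the saddle point; the 73 steps of its class computed alike show a median of 46%, eight of ten between 44% and 48%: this step lies at the upper edge of that span, within a point of its end. Up to a reaction energy of -6.7 kcal/mol, their median, these steps make up the more downhill half, with saddle points at a median of 46%; the other half at 47%: within a point of each other: in this class the two halves do not part; this step is of the less downhill half. Three classes computed alike, in the order of their median reaction energies, each with that median and with the median of how far the bonds have come at its saddle points: a 1,2-shift of hydrogen in a singlet carbene, 127 steps: -55.2 kcal/mol, 48%; a [3,3]-sigmatropic rearrangement of an allylic cyanate or thiocyanate to an isocyanate or isothiocyanate, 165 steps: -29.7 kcal/mol, 38%; this step's class, 73 steps: -6.7 kcal/mol, 46%. In this step's class the bonds have come within 2 points of the class's median in eight of ten or more of the steps: so much to allow for on a next step of the class. On the same geometries the more reliable ωB97M-V/def2-TZVP gives this step a barrier of 27.9 kcal/mol and a reaction energy of +2.0 kcal/mol. In electronic energy the step is therefore uphill, not downhill.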